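Start with the drawing, and with what sits on the reacting atoms: `COC(=O)[c:1]1o[cH:4][cH:6][cH:9]1.COC(OC)[CH:2]=[O:8]>>COC(=O)[C@@:1]12O[C@@H:4]([CH:6]=[CH:9]1)[C@H:2](C(OC)OC)[O:8]2`. In the first molecule, C1 carries the ester group and is bonded to the ring oxygen of the five-membered ring. C4 stands on the other side of that oxygen and bears a hydrogen. In the second molecule, `COC([CH:2]=[O:8])OC`, the aldehyde carbon C2 carries the dimethoxymethyl group and is double-bonded to O8. What has to change? C4-C2 forms and C1-O8 forms, C6-C9 rises to a double bond, and C1-C9, C4-C6 and C2-O8 drop to single bonds.

As drawn, from left to right, this step is a hetero-Diels-Alder reaction of a diene with a heterodienophile.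

How hard should this be, judged from the drawing alone? The forecaster reasoned that the ring would have to give up its stabilization. The forecaster thought that the ester on C1 would make the diene a poorer partner for an already electron-poor carbonyl. It judged the carbon-oxygen double bond a reluctant dienophile because its pi bond should be strong and polarized. The dimethoxymethyl group on C2 was thought to add no activation. And the far end of the path? The forecaster reasoned that two new sigma bonds in place of two pi bonds would be favorable. It expected the lost ring stabilization, the lost conjugation between ester and ring and the cost of the bicyclic skeleton to eat into that gain.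

Now you can turn to the calculation. Unless something else is named, an energy here is an electronic energy at ωB97M-V/def2-TZVP on geometries from B3LYP-D3(BJ)/def2-SVP in the gas phase and a barrier is counted from the separated molecules. The climb to the saddle point comes out as a 22.8 kcal/mol barrier at ωB97M-V/def2-TZVP//B3LYP-D3(BJ)/def2-SVP in the gas phase, in electronic energy, above the separated molecules. The blind forecast of 29.0 kcal/mol for the barrier in electronic energy above the separated molecules at ωB97M-V/def2-TZVP//B3LYP-D3(BJ)/def2-SVP in the gas phase turned out 6.2 kcal/mol too high.

So what happens when you change the kind of energy? Next comes a 24.4 kcal/mol barrier at ωB97M-V/def2-TZVP//B3LYP-D3(BJ)/def2-SVP in the gas phase, in electronic energy with zero-point energy, above the separated molecules. For enthalpy you find a 23.6 kcal/mol barrier at ωB97M-V/def2-TZVP//B3LYP-D3(BJ)/def2-SVP in the gas phase, in enthalpy, above the separated molecules. Going from electronic energy to enthalpy at B3LYP-D3(BJ)/def2-SVP in the gas phase moves the barrier, counted from the separated molecules, by 0.8 kcal/mol: the two values count as about the same.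

The free energy of activation is the difference in Gibbs free energy between the saddle point and the separated molecules, the quantity that enters the rate of the step. Here you find a 38.2 kcal/mol barrier at ωB97M-V/def2-TZVP//B3LYP-D3(BJ)/def2-SVP in the gas phase, in free energy (harmonic, 1 atm), above the separated molecules. Going from electronic energy to free energy (harmonic, 1 atm) at B3LYP-D3(BJ)/def2-SVP in the gas phase raises the barrier, counted from the separated molecules, by 15.4 kcal/mol. What about the low modes? Their treatment after Grimme gives a 39.1 kcal/mol barrier at ωB97M-V/def2-TZVP//B3LYP-D3(BJ)/def2-SVP in the gas phase, in free energy (low modes after Grimme, 1 atm), above the separated molecules. And the standard state? You can read off a 36.3 kcal/mol barrier at ωB97M-V/def2-TZVP//B3LYP-D3(BJ)/def2-SVP in the gas phase, in free energy (harmonic, 1 M), above the separated molecules, and beside it a 37.2 kcal/mol barrier at ωB97M-V/def2-TZVP//B3LYP-D3(BJ)/def2-SVP in the gas phase, in free energy (low modes after Grimme, 1 M), above the separated molecules.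

Where does the step lead? The calculation yields a reaction energy of 1.4 kcal/mol at ωB97M-V/def2-TZVP//B3LYP-D3(BJ)/def2-SVP in the gas phase, in electronic energy, between the separate, relaxed molecules of the two sides. The blind forecast of -6.0 kcal/mol for the reaction energy in electronic energy between the separate, relaxed molecules of the two sides at ωB97M-V/def2-TZVP//B3LYP-D3(BJ)/def2-SVP in the gas phase turned out 7.4 kcal/mol too low. The path shows a reaction energy of 8.1 kcal/mol at ωB97M-V/def2-TZVP//B3LYP-D3(BJ)/def2-SVP in the gas phase, in electronic energy, between the minima at the two ends of the path. The geometry level has a reaction energy of 17.4 kcal/mol at B3LYP-D3(BJ)/def2-SVP in the gas phase, in electronic energy, between the minima at the two ends of the path.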